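How far have the forming bonds come at the saddle point of this step, and where does that place it among the steps of its class?

At the reactant end of the path no bond has started to change, and the two partners are still separate molecules, `C#[N+][CH2-]` and `C=CC(=O)C1CC1`. With labels on the reacting atoms, the step is `[CH:4]#[N+:6][CH2-:2].O=C(C1CC1)[CH:9]=[CH2:8]>>O=C(C1CC1)[C@@H:9]1[CH2:2][N:6]=[CH:4][CH2:8]1`. The step drawn here, read from left to right, is a 1,3-dipolar cycloaddition of a nitrile ylide to an alkene.

The ylide partner, `[CH:4]#[N+:6][CH2-:2]`, is a chain of three heavy atoms. C4 is its terminal carbon, bears one hydrogen and is drawn with a triple bond to N6. N6 carries the formal positive charge and bears no hydrogen. C2, the methylene end, carries the formal negative charge and is singly bonded to N6. Neither ylide carbon bears any group beyond hydrogen.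

The alkene partner, `O=C(C1CC1)[CH:9]=[CH2:8]`, is a ketone whose carbonyl carbon holds a cyclopropyl group and a vinyl group. C8 is the terminal methylene carbon of the vinyl group and bears two hydrogens. C9 is the inner vinyl carbon and bears one hydrogen and the carbonyl carbon. The carbonyl group thus stands directly on a reacting atom, and the cyclopropyl ring is joined to the carbonyl carbon and to no reacting atom.

Two new bonds must form between the partners. C4-C8 forms between the hydrogen-bearing end of the ylide and the methylene end of the vinyl group. C2-C9 forms between the methylene end of the ylide and the inner vinyl carbon. C8-C9 drops to a single bond. N6-C2 is drawn as a single bond on both sides of the arrow. No atom leaves, and the product holds every atom of both partners.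

The product, `O=C(C1CC1)[C@H:9]1[CH2:8][CH:4]=[N:6][CH2:2]1`, is a five-membered ring with one nitrogen. Its ring runs through C9, C2, N6, C4 and C8 and back to C9. In the product N6 carries no formal charge and is doubly bonded to its neighbour C4, which keeps its one hydrogen. C2 and C8 are ring methylene carbons. C9 bears the cyclopropyl ketone group and one hydrogen, and it is the stereocentre as drawn. In the transition state between these ends, the ketone's carbonyl group is s-cis to the reacting C8-C9 double bond.

Energies are electronic, at B3LYP-D3(BJ)/def2-SVP in the gas phase, counted from the complex of the two partners; how far a bond has come means the share made of its change in Wiberg bond order between the path's two ends. 1.9 kcal/mol up to the saddle point, -64.7 kcal/mol from end to end of the path. The saddle point has C4-C8 at 2.32 Å (bond order 0.27) and C2-C9 at 2.78 Å (bond order 0.13). There the two forming bonds have come 17% of their way on the mean; in its class, 166 steps computed alike, the median is 23% and eight of ten lie between 17% and 27%: this step lies at the lower edge of that span, within a point of its end. These steps split at their median reaction energy, -61.9 kcal/mol: the more downhill half has its saddle points at a median of 22%, the other half at 24%: in this class the bonds have come less far at the saddle points of the more downhill steps; this step is of the more downhill half. Its class beside two others computed alike, in the order of their median reaction energies; each gives that median and the median of how far the bonds have come at the saddle points: this step's class, 166 steps: -61.9 kcal/mol, 23%; a [3,3]-sigmatropic rearrangement of an allylic imidate to an amide (the Overman type), 90 steps: -19.1 kcal/mol, 45%; a retro-hetero-Diels-Alder loss of carbon dioxide from a 3,6-dihydro-2-pyranone to a diene, 409 steps: -0.4 kcal/mol, 53%. On a next step of this step's class allow for 6 points to either side of the class's median: eight of ten or more of its steps lie within that; less far the more downhill that next step is. For steps of this kind the more reliable ωB97M-V/def2-TZVP puts the reaction energy about 8 kcal/mol lower than B3LYP-D3(BJ)/def2-SVP does, which would make it about -73 kcal/mol for this step. At ωB97M-V/def2-TZVP the median reaction energy for this step's class would be about -70 kcal/mol in place of -61.9 kcal/mol.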